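The forecaster had the drawn structures, the list of bonds that change, the level and the medium. It had no number from the calculation: no energy, no length, no bond order. The step on the page is `O=[S:4]1(=O)[CH2:2][C:8](Br)=[C:3](C(F)(F)F)[CH2:9]1>>O=[S:4]=O.FC(F)(F)[C:3]([C:8](Br)=[CH2:2])=[CH2:9]`. The step drawn here, read from left to right, is a cheletropic loss of sulfur dioxide from a 3-sulfolene to a diene.

Read the drawing from the left. The ring has five atoms: S4, C2, C8, C3 and C9. S4 carries two oxygens and is tied to the two methylene carbons C2 and C9. C8 bears the bromine, C3 bears the trifluoromethyl group, and the ring double bond runs between them. On the right stand free sulfur dioxide and an open chain of four carbons, C2, C8, C3 and C9. To get there, C2-S4 and C9-S4 break. C2-C8 rises to a double bond, C3-C9 rises to a double bond, and C8-C3 drops to a single bond. C2 and C9 become the outer ends of the new diene, so the bromine and the trifluoromethyl group stay on its two inner carbons.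

Three questions arise from this drawing: how high the climb is, how long the two bonds to sulfur get, and what the top of the climb looks like. The forecaster reasoned that both substituents would draw electrons away from the ring alkene. With both groups on the inner carbons, the passage was expected to be a little harder than for a bare ring. The forecaster also thought that the bromine and the trifluoromethyl group would get in each other's way and add to the cost. It expected a barrier somewhat above that of the plain ring. It reasoned that the near symmetry of the ring would keep the two breaking bonds close in length. C2-S4, next to the bromine-bearing C8, was expected to be slightly the longer of the two. The forecaster pictured sulfur dioxide still clearly bound at the top of the climb and the carbon frame only partly reorganised. It concluded that the transition state would be central.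

Now for the calculation itself. Energies are given in electronic energy at B3LYP-D3(BJ)/def2-TZVP//B3LYP-D3(BJ)/def2-SVP in the gas phase, unless something else is named, and a barrier is counted from the reactant at its lowest located minimum. The saddle point has a single imaginary frequency of 305i cm-1. The path runs in one stage. Of the stretching of the two breaking bonds in the imaginary mode, C2-S4 makes up 51%.

How high is the climb? The calculation gives a barrier in electronic energy above the reactant at its lowest located minimum at B3LYP-D3(BJ)/def2-TZVP//B3LYP-D3(BJ)/def2-SVP in the gas phase that comes to 26.4 kcal/mol. The blind forecast of 34.0 kcal/mol for the barrier in electronic energy above the reactant at its lowest located minimum at B3LYP-D3(BJ)/def2-TZVP//B3LYP-D3(BJ)/def2-SVP in the gas phase was 7.6 kcal/mol too high. For the step as a whole, the balance is a reaction energy in electronic energy between the separate, relaxed molecules of the two sides at B3LYP-D3(BJ)/def2-TZVP//B3LYP-D3(BJ)/def2-SVP in the gas phase that comes to 10.0 kcal/mol.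

The lengths come next. The path opens with C2-S4 measuring 1.84 Å at the reactant end of the path and C9-S4 measuring 1.84 Å. The optimised saddle has C2-S4 measuring 2.23 Å at the transition state. The forecast of 2.38 Å for C2-S4 was 0.15 Å too long, which counts as a hit. Across the ring it has C9-S4 measuring 2.42 Å. The forecast of 2.33 Å for C9-S4 was 0.09 Å too short, which counts as a hit. C2-S4 at the transition state, 2.23 Å, is shorter than C9-S4, 2.42 Å. The forecast that C2-S4 would be the longer of the two does not hold.

How far has the bonding moved? Charges are IAO charges and bond orders are Wiberg bond orders in the IAO basis, at B3LYP-D3(BJ)/def2-SVP. The bonds to sulfur come out with a C2-S4 bond order of 0.39 at the transition state and a C9-S4 bond order of 0.29. The bond order of C9-S4 at the transition state, 0.29, is smaller than that of C2-S4, 0.39. In the carbon frame the calculation has a C2-C8 bond order of 1.35 at the transition state, a C3-C9 bond order of 1.42 and a C8-C3 bond order of 1.39. Counted as progress, C2-S4 has made 47% of its change in bond order, and C9-S4 has made 61% of its change in bond order. On average the two breaking bonds stand at 54% of their change in bond order. The blind forecast that the transition state would be central holds: the saddle point is central. On the same geometries the more reliable ωB97M-V/def2-TZVP gives this step a barrier of 34.6 kcal/mol.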